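Beside the reacting atoms of `C/[CH:7]=[C:4](/O)[N:3](N)[CH:2]=O` stand a methyl group and one hydrogen on C7, a hydroxyl group on C4, and an amino group on N3. The fourth reacting atom, C2, is the carbon of a formyl group, with its own hydrogen and a doubly bonded oxygen, and it is attached to N3. C7 and C4 are joined by a carbon-carbon double bond, and C4 is also bonded to N3, which carries no hydrogen. The four reacting atoms thus lie in one unbranched chain: C7, C4, N3, C2. The step leads from this molecule to `C[C@@H:7]([CH:2]=O)/[C:4](O)=[N:3]/N`. By its class are meant the steps of two public data sets, computed anew, that share its pattern of bonds formed, broken and changed in order between the same elements. The formyl group changes its point of attachment, from nitrogen to carbon. N3-C2 breaks and C2-C7 forms, so C2 passes from N3 to C7, an atom two bonds away from N3 in the reactant. C4-C7 drops to a single bond, and N3-C4 rises to a double bond. At the saddle point the reacting atoms C2, N3, C4 and C7 form a ring of four atoms. The structures alone show which bonds differ between the two ends of the step; they do not show the sequence of those changes along the path, and this account leaves that open. New in the product are the C2-C7 bond and the N3-C4 double bond: C7 now bears the formyl group beside its methyl group and hydrogen, and is drawn with a defined configuration, while N3 bears the amino group and C4 alone. The formyl carbon-oxygen double bond, the hydroxyl group, the amino group and the methyl group are drawn unchanged on both sides, and both molecules are neutral as drawn. The geometries come from B3LYP-D3(BJ)/def2-SVP; the barriers, electronic energies in the gas phase, count from the minimum at the reactant end of the path. The barrier of this step: 42.8 kcal/mol at B3LYP/def2-SVP; 43.1 kcal/mol at B3LYP-D3(BJ)/def2-SVP; the move, +0.3 kcal/mol. That move has a median of -0.1 kcal/mol in its class (196 steps computed alike) and runs from -1.3 kcal/mol to +0.7 kcal/mol in eight of ten: this step lies inside that span. A small median move, -0.1 kcal/mol: what counts on a next step of this class computed alike is the allowance, 1.2 kcal/mol around the barrier at B3LYP/def2-SVP with the median added: it held in eight of ten or more of these steps. For this step the sum is 42.7 kcal/mol and the barrier at B3LYP-D3(BJ)/def2-SVP 43.1 kcal/mol: 0.4 kcal/mol apart, within the allowance; without the median added the miss is 0.3 kcal/mol; this step is one of the 196 steps counted.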